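The two partners are `C[C:3](C)=[CH:4]N` and `N[CH:8]=[O:6]`. In the first, C3 carries two methyl groups and is doubly bonded to C4, which carries an amino group and one hydrogen. In the second, C8 carries an amino group and one hydrogen and is doubly bonded to O6. The product `C[C:3]1(C)[CH:8](N)[O:6][CH:4]1N` is a ring of four atoms, three carbons and one oxygen.

Which bonds must change? C3-C8 forms and C4-O6 forms. C3-C4 drops to a single bond, and C8-O6 drops to a single bond. The reacting atoms C3, C4, O6 and C8 make up a ring of four atoms at the transition state.

What would one expect from the structures alone? The forecaster reasoned that the amino group on C4 pushes electron density onto C3, so that C3 should be the nucleophilic end of the alkene. The forecaster judged C8 to be the electrophilic end of the other partner, though it thought the amino group on C8 should blunt that character. Attack of C3 on C8 was therefore expected to open the sequence, with O6 expected to close onto C4 only once charge had built up on it. The forecaster pictured one transition state but a path that would run in two recognizable stages. The forecaster argued that the transition state should lie around the middle of the path. The barrier was expected to be raised by the small ring, by the reluctant carbonyl group and by the missing medium around the separating charges.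

Two conventions come before the numbers. For the energies, what follows is electronic energy at B3LYP-D3(BJ)/def2-SVP in the gas phase wherever nothing else is named, with each barrier counted from the complex of the two partners. For the bonds, the charges are IAO charges and the bond orders are of Wiberg's kind, in the IAO basis.

Where do the four atoms stand at the reactant end of the stretch? Look at the two distances that are to become bonds: 2% into the stretch of the path in which the bonds change, the electronic energy at B3LYP-D3(BJ)/def2-SVP in the gas phase stands at 20.1 kcal/mol above the complex of the two partners; C3-C8 is 2.34 Å long (bond order 0.09), C4-O6 is 2.58 Å long (0.02).

Where along the path does the top lie? The blind forecast that the transition state would be central holds: judged by how far the bond changes have come, the transition state is central.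

How high is that top? The climb comes out as a barrier in electronic energy above the complex of the two partners at B3LYP-D3(BJ)/def2-SVP in the gas phase that comes to 48.1 kcal/mol. On the same geometries the second level has a barrier in electronic energy above the complex of the two partners at ωB97M-V/def2-TZVP//B3LYP-D3(BJ)/def2-SVP in the gas phase that comes to 45.5 kcal/mol. Set against the first of these, the blind forecast of 34.0 kcal/mol for the barrier in electronic energy above the complex of the two partners at B3LYP-D3(BJ)/def2-SVP in the gas phase lies 14.1 kcal/mol under the calculated value.

Do the two new bonds change one after the other? As for the sequence, the blind forecast that C3-C8 would change before C4-O6 along the path holds: along the path C3-C8 changes before C4-O6.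

Does the path fall into separate parts? On its shape, the forecast that the path would run in two stages does not hold: the path has a single stage.

What remains to look at is the product end, where the same two distances can be read once again: 99% into the stretch of the path in which the bonds change, the electronic energy at B3LYP-D3(BJ)/def2-SVP in the gas phase stands at 21.4 kcal/mol above the complex of the two partners; C3-C8 is 1.53 Å long (bond order 0.94), C4-O6 is 1.60 Å long (0.80).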